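`CC(C)(OC(F)(F)F)[C:6]#[CH:8].Cl[B:9](Cl)[Cl:7]>>CC(C)(OC(F)(F)F)/[C:6](=[CH:8]/[Cl:7])[B:9](Cl)Cl`

`CC(C)(c1ccccc1)[C:6]#[CH:8].Cl[B:9](Cl)[Cl:7]>>CC(C)(c1ccccc1)/[C:6](=[CH:8]/[Cl:7])[B:9](Cl)Cl`

Taken from left to right as drawn, the one reaction is a haloboration of an alkyne, boron and the halogen adding to one side over four centres and so is the other.

One group separates the two reactions: where the trifluoromethoxy member carries a trifluoromethoxy group, attached through its oxygen, the phenyl member carries a phenyl group, attached through a ring carbon. On the left-hand side of each reaction stand two molecules, a terminal alkyne and boron trichloride. In the alkyne, C6 and C8 share a triple bond, C8 carries a hydrogen, and C6 carries a saturated carbon that bears two methyl groups and the changed group. In boron trichloride, B9 carries three chlorines, Cl7 among them. On the right-hand side stands one molecule, an alkene: C6 and C8 share a double bond, C6 carries B9 with its two remaining chlorines, and C8 carries Cl7 and its hydrogen. The right-hand side has two bonds that the left-hand side lacks, C6-B9 and C8-Cl7, and B9-Cl7 is gone. The changed group stands on none of the atoms whose bonds change. On both sides of each reaction it is attached to the saturated carbon, which puts it one atom away from C6 and two atoms away from C8.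

Right-hand side less left-hand side, taken between the separate, relaxed molecules of the two sides: that is either member's reaction energy; a difference of 1.0 kcal/mol or less is too close to call; above that, the lower reaction energy is the more negative or less positive one; the level B3LYP-D3(BJ)/def2-SVP and electronic energy are common to the four reaction energies; structures are not part of the comparison: reactants and products are the gas-phase ones in both media.

In the gas phase the reaction energy of the trifluoromethoxy member is -21.6 kcal/mol and that of the phenyl member -19.9 kcal/mol; the difference comes to 1.7 kcal/mol, and the lower value belongs to the trifluoromethoxy member.

Taken in a conductor-like polarizable continuum model of toluene, the reaction energy is -20.8 kcal/mol in the trifluoromethoxy member's case and -19.4 kcal/mol in the phenyl member's; the two differ by 1.4 kcal/mol, with the trifluoromethoxy member the lower.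

Run the phenyl member's reaction forwards and the trifluoromethoxy member's backwards, on paper: the energy of that exchange is the phenyl member's reaction energy less the trifluoromethoxy member's.

As the medium changes, the trifluoromethoxy member's reaction energy shifts by +0.8 kcal/mol, the phenyl member's by +0.5 kcal/mol; that takes the difference from +1.7 kcal/mol to +1.4 kcal/mol: a change of 0.3 kcal/mol.

In this class, where 33 pairs of 38 reactions are counted, the median sizes are 0.7 kcal/mol for the shift of a reaction energy and 0.2 kcal/mol for the change of a difference; in eight pairs out of ten the change stays at 0.4 kcal/mol or less; a lower member can be named in the gas phase in 23 pairs: in the conductor-like model of toluene the same member is lower in 23, the other in none, and the call is too close in none; that count includes this pair.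

Looking ahead to the next pair of this class, no correction is applied: the difference in the gas phase is taken over in the conductor-like model of toluene, and eight times out of ten that misses by 0.4 kcal/mol or less; the ranking is kept in 23 of 23 ranked pairs; one reaction energy alone shifts by 0.7 kcal/mol in the median, at least double the 0.2 kcal/mol of a difference; what is measured is the change of medium, not the error of the continuum model.

Held against that rule, this pair's difference changes by 0.3 kcal/mol, within the rule's 0.4 kcal/mol; the ranking is the same both times: the trifluoromethoxy member lies lower in the gas phase and in the conductor-like model of toluene.

How often such an estimate holds was counted on some computed cases of the class; for further cases it may hold less often.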